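In `C[C@@H:1]([CH3:9])[Se@@:2](c1ccc(F)cc1)=[O:7]>>C[CH:1]=[CH2:9].Fc1ccc([Se:2][OH:7])cc1`, the bond H9-O7 has to be made, while H9-C9 and C1-Se2 have to be broken. The step drawn here, read from left to right, is a selenoxide syn elimination. The reactant, `CC(C)[Se@](=O)c1ccc(F)cc1`, is a neutral isopropyl para-fluorophenyl selenoxide. Its selenium, Se2, carries three groups as drawn: the oxygen O7, joined by a double bond; the para-fluorophenyl ring; and the isopropyl group, attached through C1. The drawing also fixes the configuration at Se2. The fluorine stands on the ring carbon opposite the one bound to selenium. Neither the ring nor the fluorine carries a label, and no bond of the ring is among those that change. C1 bears one hydrogen and two methyl groups. The carbon of one methyl group is labelled C9, and one of its three hydrogens is named H9; the other methyl group has no label. Read along the bonds of the reactant, the reacting atoms form a chain: H9 on C9, C9 on C1, C1 on Se2, and O7 on Se2. H9 stands at one end of this chain and O7 at the other. The step gives two molecules. The first is propene, `[CH2:9]=[CH:1]C`, in which C9-C1 rises to a double bond; C1 bears the unlabelled methyl group and one hydrogen, and C9 is a methylene end. The second is the selenenic acid `[OH:7][Se:2]c1ccc(F)cc1`, in which Se2-O7 drops to a single bond; O7 now bears the former H9 and Se2 bears the para-fluorophenyl ring and O7. Electronic energies in the gas phase, barriers from the reactant at its lowest located minimum; both levels on geometries from B3LYP-D3(BJ)/def2-SVP. +0.6 kcal/mol: by so much this step's barrier moves from M06-2X/def2-TZVP, 25.2 kcal/mol, to ωB97M-V/def2-TZVP, 25.8 kcal/mol. Of its class 57 steps are computed alike: for them that move has a median of +0.8 kcal/mol, and eight of ten lie between +0.4 kcal/mol and +1.1 kcal/mol: this step lies inside that span. For a next step of this class computed alike: add the class's median to the barrier at M06-2X/def2-TZVP and allow for 0.4 kcal/mol: in eight of ten or more of these steps the sum lay that near the barrier at ωB97M-V/def2-TZVP. On this step itself 25.2 kcal/mol with the median added gives 26.0 kcal/mol, 0.2 kcal/mol from the 25.8 kcal/mol at ωB97M-V/def2-TZVP: within that allowance; with nothing added the two barriers lie 0.6 kcal/mol apart; this step is itself among the 57 steps counted.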